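Let us start with what stands on the board. One partner is `[CH2:2]=[N:8][CH3:1]`: a methyl group on nitrogen N8, and N8 doubly bonded to the methylene carbon C2. The methyl carbon is C1, and one of its hydrogens is H1. The other partner is `[CH2:9]=[N:6]N`: a methylene carbon C9 doubly bonded to nitrogen N6, and N6 carries an amino group. The product is `C=NCN(C)N`.

What must happen can be read off by laying the two drawings side by side. C1-H1 breaks, and C9-H1 forms. N6-C2 forms as the new link between the two partners. C1-N8 rises to a double bond, C2-N8 drops to a single bond, and C9-N6 drops to a single bond. Counting round, we have C1, H1, C9, N6, C2 and N8, so the reacting atoms make a ring of six at the transition state.

What would one say with only this in hand? The forecaster reasoned that N6 would be a good nucleophile with the amino group beside it, and that C2 would be the electrophilic end of its double bond. It expected that pairing to be the leading interaction, with the hydrogen moving only once charge had built up. The path should therefore have two stages over a single transition state. The forecaster pictured the hydrogen in flight at that transition state, and it expected the transition state to sit late. Of the two bonds to H1, the breaking one was expected to stretch while the forming one would still be long. On the height, the forecaster argued that a strong bond from carbon to hydrogen would have to be given up, and that small partners would offer scant help.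

Now we walk the path. Two conventions are needed. On the energies, what follows is electronic energy at B3LYP-D3(BJ)/def2-SVP in the gas phase wherever nothing else is named, with each barrier counted from the complex of the two partners. On the bonds, bond orders are Wiberg bond orders in the IAO basis and charges are IAO charges.

We go straight to the top and look at where H1 stands between its two carbons, and at how close N6 has come to C2. The calculation gives this: 43% into the stretch of the path in which the bonds change, the electronic energy at B3LYP-D3(BJ)/def2-SVP in the gas phase stands at 37.9 kcal/mol above the complex of the two partners; C9-H1 is 1.31 Å long (bond order 0.55), N6-C2 is 2.14 Å long (0.39), C1-H1 is 1.48 Å long (0.38). The guess that N6-C2 bonding would lead and the hydrogen follow does not hold: by these bond orders, the hydrogen transfer is further along at the summit. As for the place of that summit, the blind forecast that the transition state would be late does not hold: judged by how far the bond changes have come, the transition state is central.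

How high is it? The calculation gives a barrier of 37.9 kcal/mol in electronic energy above the complex of the two partners at B3LYP-D3(BJ)/def2-SVP in the gas phase. Beside it, on the same geometry, stands a barrier of 44.7 kcal/mol in electronic energy above the complex of the two partners at ωB97M-V/def2-TZVP//B3LYP-D3(BJ)/def2-SVP in the gas phase. On the height, then, the blind forecast of 33.0 kcal/mol for the barrier in electronic energy above the complex of the two partners at B3LYP-D3(BJ)/def2-SVP in the gas phase came out 4.9 kcal/mol too low.

Next we ask how the bond changes are spread along the way. On the shape of the path, the blind forecast that the path would run in two stages does not hold: along the path the bonds change in one stage. On the two bonds to H1, the forecast that C1-H1 would change before C9-H1 along the path stays open: the calculation does not settle it.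

What remains is the product end, where we look at the link between the two partners and at the distance of H1 from its old carbon: 99% into the stretch of the path in which the bonds change, the electronic energy at B3LYP-D3(BJ)/def2-SVP in the gas phase stands at 10.1 kcal/mol above the complex of the two partners; C9-H1 is 1.11 Å long (bond order 0.92), N6-C2 is 1.63 Å long (0.90), C1-H1 is 2.18 Å long (0.02).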